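The step as drawn is `C/[N:8]=[CH:9]/[CH-:2][N+:4]#[C:3]c1cccc(C#N)c1>>C[n:8]1[cH:9][cH:2][n:4][c:3]1-c1cccc(C#N)c1`. The step drawn here, read from left to right, is a ring closure of a C-imidoyl nitrile ylide to an imidazole.

One bond has to be made, C3-N8, and the drawing has none that has to be broken. The reactant is an open chain carrying two formal charges: C2 bears a hydrogen and the negative charge, while N4 bears the positive charge and is joined to C2 by a single bond and to C3 by a triple bond. C3 has two neighbours, N4 and a benzene ring with a cyano group meta to C3. At the other end of the chain, C9 bears a hydrogen and is joined to C2 by a single bond and to N8 by a double bond, and N8 carries a methyl group. The product is a neutral molecule with a five-membered imidazole ring of N8, C9, C2, N4 and C3. The new bond C3-N8 closes that ring. In a Kekulé drawing of the product, C9-N8 drops to a single bond, C2-C9 rises to a double bond, and C3-N4 is a double bond where the reactant has a triple bond. In the product, C3 stands between the two ring nitrogens and bears the aryl group, and N8 has three carbon neighbours: C3, C9 and the methyl carbon.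

Reaction energies are differences between the reactant and the product, each at its lowest located minimum; electronic energies in the gas phase are used throughout; the two levels differ in how the energy is computed, not in the structures: the geometries are those of B3LYP-D3(BJ)/def2-SVP. At M06-2X/def2-TZVP this step's reaction energy is -65.5 kcal/mol; at ωB97M-V/def2-TZVP it is -66.8 kcal/mol, a shift of -1.3 kcal/mol. In this class, with 77 steps counted, the median shift is -1.7 kcal/mol and eight of ten fall between -2.6 kcal/mol and -1.3 kcal/mol; this step is among those counted and lies at the upper end of that span. Given a further step of the class, take 1.7 kcal/mol off the value at M06-2X/def2-TZVP, and the result estimates that step's reaction energy at ωB97M-V/def2-TZVP, with a margin of 0.9 kcal/mol (how far that span reaches from its median); the margin tells how well the one level can stand in for the other in this class, not how accurate either is; a margin of more than half the median (0.9 kcal/mol on 1.7 kcal/mol) leaves the sign of the shift settled in eight cases of ten and its size open between -2.6 kcal/mol and -1.3 kcal/mol: what carries over is which way, not how far. This step by the rule: -65.5 kcal/mol less 1.7 kcal/mol comes to -67.2 kcal/mol, against -66.8 kcal/mol at ωB97M-V/def2-TZVP, a gap of 0.4 kcal/mol, inside the margin; taken over unchanged, the value at M06-2X/def2-TZVP would lie 1.3 kcal/mol from the one at ωB97M-V/def2-TZVP.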